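Which bonds change in the step `C[Se@@:9](=[O:5])[CH2:2]/[CH:3]=[CH:7]/c1ccccn1>>C[Se:9][O:5][C@@H:7](c1ccccn1)[CH:3]=[CH2:2]`, and what does the calculation give for its barrier? C7-O5 has to form and C2-Se9 has to break. The step drawn here, read from left to right, is a [2,3]-sigmatropic rearrangement of an allylic sulfoxide or selenoxide (the Mislow-Evans type). The reactant `C[Se@@:9](=[O:5])[CH2:2]/[CH:3]=[CH:7]/c1ccccn1` has Se9 as a stereocentre, bearing a methyl group, the doubly bonded oxygen O5 and the methylene carbon C2. C2 is joined to C3, and C3 carries a trans double bond to C7. C7 bears one hydrogen and a pyridine ring, bound through the ring carbon next to the nitrogen. In the product `[CH2:2]=[CH:3][C@@H:7]([O:5][Se:9]C)c1ccccn1`, O5 links Se9, which bears the methyl group, to C7, and C7 is a stereocentre holding O5, C3, its hydrogen and the pyridine ring. C3-C2 rises to a double bond with a methylene end at C2, C7-C3 drops to a single bond, and Se9-O5 drops to a single bond. At the saddle point the reacting atoms Se9, O5, C7, C3 and C2 form a ring of five atoms. No structure was relaxed in a solvent model: each such model acts on the gas-phase geometries as they are; the barriers told here are electronic energies, all at B3LYP-D3(BJ)/def2-SVP; a barrier is counted from the reactant at its lowest located minimum. For this step the calculation gives a barrier of 8.4 kcal/mol in the gas phase and of 10.2 kcal/mol in a conductor-like polarizable continuum model of toluene: a change of +1.8 kcal/mol. With 157 steps of this class counted, a median shift of +1.5 kcal/mol is found, and a span of +1.0 kcal/mol to +1.8 kcal/mol for eight of ten; this step belongs to those counted and lies at the upper edge of that span. Where a further step of this class comes in, to get the barrier in the conductor-like model of toluene, add 1.5 kcal/mol to the one in the gas phase, plus or minus 0.5 kcal/mol (so far does the span reach from its median); the margin takes up the spread of the shift: how near a continuum model comes to a real solvent is another matter. With this step's own numbers the rule reads 8.4 kcal/mol plus 1.5 kcal/mol, or 9.9 kcal/mol, and the calculation in the conductor-like model of toluene has 10.2 kcal/mol, and that leaves 0.3 kcal/mol, inside the margin; with nothing added the gap would be 1.8 kcal/mol. B3LYP-D3(BJ)/def2-SVP puts this step's gas-phase barrier too low: on the same geometries ωB97M-V/def2-TZVP gives 16.9 kcal/mol.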